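`[H]/N=[C:1](/C)[C:8](C)=[C:4](N)[NH2:7]`

Start with four atoms: C1, C8, C4 and N7. At the saddle point they form a ring of four atoms, and every bond that changes in this step lies in that ring. Write the step out: `[H]/N=[C:1](/C)[C:8](C)=[C:4](N)[NH2:7]>>C[C:8]#[C:4]N.[H]/N=[C:1](/C)[NH2:7]`. A carbon-nitrogen bond forms, a carbon-carbon bond breaks, a carbon-nitrogen bond breaks and a carbon-carbon double bond becomes a triple bond: this pattern the step shares with the other members of its class, steps that start from one molecule, all from a public data set, all recomputed at one level. For the class it counts which bonds change and which of them share an atom, nothing else in the molecule; no member has more than 10 non-hydrogen atoms.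

What do you have at the start? One open-chain molecule. C1 is an imine carbon: it has a double bond to a nitrogen that carries one hydrogen, a methyl group, and a single bond to C8. C8 carries a second methyl group and has a double bond to C4. And C4? It carries two amino groups, and the nitrogen of one of them is N7.

Now, which bonds change? N7 starts on C4 and ends on C1, so C4-N7 breaks and C1-N7 forms. C8-C1 breaks as well, and that link is the only one joining the two halves of the molecule, so two molecules come out.

What is new in them? One is an ynamine: C4-C8 is now a triple bond, with one amino group on C4 and a methyl group on C8. The other is an amidine, in which C1 now bears N7 as its amino group in place of C8.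

The two barriers are taken from the minimum at the reactant end of the path; one level serves throughout, B3LYP-D3(BJ)/def2-SVP, for geometries and harmonic frequencies too; free energies are for an ideal gas at 1 atm, 298.15 K; in this class one molecule passes through the saddle point. From electronic to Gibbs free energy a barrier adds three changes: zero-point energy, thermal enthalpy, and entropy times minus the temperature. For this step the calculation gives 85.1 kcal/mol in electronic energy and 82.4 kcal/mol in free energy: its correction is -2.7 kcal/mol. Over 50 counted steps of the class: a median correction of -2.6 kcal/mol, -4.0 kcal/mol to -1.3 kcal/mol for four in five; this step's correction lies inside that range. To estimate a further step of this class, take 2.6 kcal/mol off its electronic barrier and expect to be within 1.4 kcal/mol, as for at least four in five counted steps. Tried on this step: 85.1 kcal/mol with 2.6 kcal/mol taken off comes to 82.5 kcal/mol; the calculation gives 82.4 kcal/mol: 0.1 kcal/mol off, inside the margin.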